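`COc1cccc([C-:9]([CH:1]=[CH2:8])[N+:6](C)=[CH2:5])c1`

Bonds to make and break, by label: C5-C8, C9-C1, N6-C5 and C1-C8, in `COc1cccc([C-:9]([CH:1]=[CH2:8])[N+:6](C)=[CH2:5])c1>>COc1cccc([C:9]2=[CH:1][CH2:8][CH2:5][N:6]2C)c1`.

The step drawn here, read from left to right, is a 1,5-electrocyclisation of a C-vinyl azomethine ylide.

Start with the left side, `[CH2:8]=[CH:1][C-:9](c1cccc(OC)c1)[N+:6](=[CH2:5])C`. C9 is the hub: it carries the formal negative charge, has no hydrogen, and has three neighbours, namely the aryl ring, the vinyl carbon C1 and the nitrogen N6. The aryl ring has a methoxy group meta to the ring carbon that holds C9. N6 carries the formal positive charge, a methyl group and a double bond to C5, a methylene end. On the other arm, C1 bears one hydrogen and is double-bonded to C8, the other methylene end. So the open chain runs C8, C1, C9, N6, C5, with a methylene carbon at each terminus, and those two termini are the atoms that have to meet.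

Bookkeeping for the change: C5-C8 is the new bond, and it is the one bond that forms. C1-C8 drops to a single bond, N6-C5 drops to a single bond, and C9-C1 rises to a double bond. No bond breaks outright, and no hydrogen moves from one atom to another.

New in `COc1cccc([C:9]2=[CH:1][CH2:8][CH2:5][N:6]2C)c1` is a five-membered ring of N6, C5, C8, C1 and C9. C9 now bears the aryl ring as a neutral alkene carbon, N6 is a neutral amine nitrogen that keeps its methyl group, and both formal charges are gone.

Counted from the reactant at its lowest located minimum: electronic energies, gas phase, geometries from B3LYP-D3(BJ)/def2-SVP throughout.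

This step's barrier reads 10.7 kcal/mol at B3LYP/def2-SVP and 10.7 kcal/mol at B3LYP-D3(BJ)/def2-SVP, a move by 0.0 kcal/mol.

Eight of ten of the 93 steps of its class computed alike show a move between -1.0 kcal/mol and +0.1 kcal/mol, with a median of -0.5 kcal/mol: this step lies inside that span.

Between B3LYP/def2-SVP and B3LYP-D3(BJ)/def2-SVP the class's median move is small, -0.5 kcal/mol: on a next step of this class computed alike it is the allowance that counts: 0.6 kcal/mol around the barrier at B3LYP/def2-SVP with the median added, as in eight of ten or more of these steps.

For this step the sum is 10.2 kcal/mol and the barrier at B3LYP-D3(BJ)/def2-SVP 10.7 kcal/mol: 0.5 kcal/mol apart, within the allowance; with nothing added the two barriers lie 0.0 kcal/mol apart; this step is one of the 93 steps counted.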